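The bonds that have to be made and broken carry their atom labels in the reaction as drawn: `N#C[c:9]1[cH:6][cH:4]o[cH:1]1.N#C[C:7]#[CH:3]>>N#C[C:9]1=[CH:6][C@H:4]2O[C@@H:1]1[CH:3]=[C:7]2C#N`. As drawn, from left to right, this step is a Diels-Alder reaction with an alkyne as the dienophile. The diene `N#C[c:9]1[cH:6][cH:4]o[cH:1]1` is a furan, a five-membered ring of one oxygen and the four carbons C1, C9, C6 and C4. C1 and C4 are the two ring carbons joined to the oxygen, and each bears a hydrogen. C9 carries a cyano group and C6 a hydrogen. The dienophile `[CH:3]#[C:7]C#N` is a terminal alkyne: C3 bears a hydrogen and C7 a cyano group. Neither molecule carries a formal charge. Two bonds have to be made. C4-C7 forms between a ring carbon joined to the oxygen and the alkyne carbon with the cyano group. C1-C3 forms between the other such ring carbon and the alkyne carbon with the hydrogen. C1 is the ring neighbour of C9, so the new bond C1-C3 stands beside the cyano-bearing ring carbon. No bond is drawn as breaking. C4-C6 drops to a single bond, C9-C1 drops to a single bond, C6-C9 rises to a double bond, and the triple bond C7-C3 drops to a double bond. At the saddle point the reacting atoms C1, C9, C6, C4, C7 and C3 form a ring of six atoms. New in the product `N#C[C:9]1=[CH:6][C@H:4]2O[C@@H:1]1[CH:3]=[C:7]2C#N` is a six-membered carbocycle, bridged across C1 and C4 by the oxygen. C1 and C4 now each bear a hydrogen, the oxygen and two carbons, and both are drawn as stereocentres. C3 and C6 keep their hydrogens as alkene carbons, and the cyano groups stand on the alkene carbons C7 and C9. Both barriers are electronic energies in the gas phase, counted from the separated molecules, on geometries from B3LYP-D3(BJ)/def2-SVP. This step's barrier reads 17.9 kcal/mol at B3LYP-D3(BJ)/def2-SVP and 20.4 kcal/mol at B3LYP-D3(BJ)/def2-TZVP, a move by +2.5 kcal/mol. Its class, 78 steps computed alike, has a median of +2.5 kcal/mol for that change, with eight of ten from +1.6 kcal/mol to +3.1 kcal/mol: this step lies inside that span. Add the class's median to a barrier at B3LYP-D3(BJ)/def2-SVP: in eight of ten or more of these steps the sum lay within 0.9 kcal/mol of the barrier at B3LYP-D3(BJ)/def2-TZVP; on a next step of the class allow for as much. For this step the sum is 20.4 kcal/mol and the barrier at B3LYP-D3(BJ)/def2-TZVP 20.4 kcal/mol: 0.0 kcal/mol apart, within the allowance; taken as it is, the barrier at B3LYP-D3(BJ)/def2-SVP misses that at B3LYP-D3(BJ)/def2-TZVP by 2.5 kcal/mol; this step is one of the 78 steps counted.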